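`CC(=O)[C:2](C)=[N+:8]=[N-:3].Cl[C:6]#[CH:9]`

Notes to self, starting with what sits at the reacting atoms. C2, the diazo carbon, carries a methyl group and an acetyl group; C6 of the alkyne carries chlorine, and C9 carries hydrogen: `CC(=O)[C:2](C)=[N+:8]=[N-:3].Cl[C:6]#[CH:9]>>CC(=O)[C@@:2]1(C)[N:8]=[N:3][C:6](Cl)=[CH:9]1`. The step drawn here, read from left to right, is a 1,3-dipolar cycloaddition of a diazo compound to an alkyne.

The diazo partner is `CC(=O)[C:2](C)=[N+:8]=[N-:3]`. The acetyl group is joined to C2 through its carbonyl carbon, which has no label and no bond change of its own as drawn. From C2 the chain runs to N8 and ends at N3, with double bonds drawn along it. N8 has the formal positive charge and N3 the formal negative charge. The other partner is chloroacetylene, `Cl[C:6]#[CH:9]`, with C6 and C9 joined by a triple bond. Its two ends differ: one has chlorine, the other hydrogen.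

The pairing as drawn puts C2 on the hydrogen-bearing C9 and N3 on the chlorine-bearing C6. Two bonds form: C2-C9 and N3-C6. C2-N8 drops to a single bond. C9-C6 drops to a double bond. At the saddle point the reacting atoms form a ring of five atoms, and the acetyl group's carbonyl is s-trans to the reacting C2-N8 double bond.

The product has a new ring made of C2, N8, N3, C6 and C9, with a double bond drawn between N8 and N3 and no formal charges. C2 now bears the methyl group, the acetyl group, N8 and C9, and it is drawn as a stereocentre. C6 now bears N3 beside its chlorine.

On geometries from B3LYP-D3(BJ)/def2-SVP throughout: electronic energies in the gas phase, with barriers from the separated molecules. At B3LYP/def2-SVP this step's barrier is 20.3 kcal/mol, at B3LYP-D3(BJ)/def2-SVP 13.4 kcal/mol: a move by -6.9 kcal/mol. For that change the class's median is -7.9 kcal/mol over 226 steps computed alike; eight of ten lie between -9.7 kcal/mol and -6.2 kcal/mol; this step lies inside that span. In eight of ten or more of these steps the class's median, added to the barrier at B3LYP/def2-SVP, gave the barrier at B3LYP-D3(BJ)/def2-SVP to within 1.8 kcal/mol: on a next step of the class computed alike allow for that much. Tried on this step: 12.4 kcal/mol expected, 13.4 kcal/mol found at B3LYP-D3(BJ)/def2-SVP: off by 1.0 kcal/mol, inside the allowance.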